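Which bonds have to be made and broken, and between which named atoms, in `C[CH2:2][C@H:5](C=O)[N+:3](C)(C)[O-:9]>>C/[CH:2]=[CH:5]\C=O.C[N:3](C)[OH:9]`? The step drawn here, read from left to right, is a Cope elimination. You make one bond, H2-O9, and you break two, H2-C2 and C5-N3. What do you start from? The reactant is an amine oxide that also holds an aldehyde group: N3 carries a formal positive charge, two methyl groups and O9, which carries the formal negative charge. C5 is a stereocentre bearing N3, the aldehyde group, a hydrogen and C2. C2 bears H2, a second hydrogen and a methyl group. And what is new at the end? C2-C5 rises to a double bond in the enal `C/[CH:2]=[CH:5]\C=O`, with the methyl and aldehyde groups cis as drawn, and O9 now bears the former H2 in the neutral hydroxylamine `CN(C)O`. The geometries come from B3LYP-D3(BJ)/def2-SVP; the barriers, electronic energies in the gas phase, count from the reactant at its lowest located minimum. +3.1 kcal/mol: by so much this step's barrier moves from B3LYP-D3(BJ)/def2-SVP, 11.9 kcal/mol, to B3LYP-D3(BJ)/def2-TZVP, 15.0 kcal/mol. Among the 58 steps of its class computed alike the median move is +2.9 kcal/mol; between +1.7 kcal/mol and +3.7 kcal/mol lie eight of ten: this step lies inside that span. For a next step computed alike expect the barrier at B3LYP-D3(BJ)/def2-TZVP within 1.2 kcal/mol of its barrier at B3LYP-D3(BJ)/def2-SVP plus the class's median: of the steps counted, eight of ten or more bear that out. Left as it stands, this step's 11.9 kcal/mol at B3LYP-D3(BJ)/def2-SVP lies 3.1 kcal/mol from its barrier at B3LYP-D3(BJ)/def2-TZVP; with the median added the sum reads 14.8 kcal/mol and misses by 0.2 kcal/mol: within the allowance. This step is itself among the 58 steps counted. This step's barrier is better taken from ωB97M-V/def2-TZVP, which on the same geometries gives 25.6 kcal/mol.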